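In `O[C:2](=[CH2:7])[NH2:9].[H]/[N:3]=[CH:4]/OC>>[H]/[N:9]=[C:2](\O)[CH2:7][CH:4](OC)[NH2:3]`, the alkene partner has a hydroxyl group and the amino nitrogen N9 on C2, with the methylene end C7 double-bonded to that carbon; the imine partner has a methoxy group and one hydrogen on C4, which is double-bonded to N3, and N3 bears one hydrogen of its own. A carbon-carbon bond forms, a hydrogen-nitrogen bond forms, a hydrogen-nitrogen bond breaks, a carbon-nitrogen single bond becomes a double bond, a carbon-carbon double bond becomes a single bond and a carbon-nitrogen double bond becomes a single bond: this step and the other members of its class, steps that start from two molecules, taken from a public data set and computed anew, share this pattern of bonds. The sorting looks at the changing bonds and at which of them share an atom, at nothing beyond in the molecules; the members hold up to 10 non-hydrogen atoms.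

The methylene end C7 is the carbon that joins the imine partner: C4-C7 forms, and C2-C7 drops to a single bond. The hydrogen H9 starts on the amino nitrogen N9 and ends on the imine nitrogen N3: N9-H9 breaks and N3-H9 forms in the same step. C2-N9 rises to a double bond, and C4-N3 drops to a single bond. At the saddle point, the reacting atoms C2, C7, C4, N3, H9 and N9 form a ring of six atoms. In the product, C7 is a methylene link between C2 and C4. C2 now bears the hydroxyl group and the imine nitrogen N9 with its one remaining hydrogen; C4 now bears the methoxy group, one hydrogen and the amino nitrogen N3, which has the former H9 and a second hydrogen.

On geometries from B3LYP-D3(BJ)/def2-SVP throughout: electronic energies in the gas phase, with barriers from the separated molecules. This step's barrier is 20.4 kcal/mol at B3LYP/def2-SVP and 14.2 kcal/mol at B3LYP-D3(BJ)/def2-SVP: it moves by -6.2 kcal/mol. Its class, 34 steps computed alike, has a median of -7.0 kcal/mol for that change, with eight of ten from -7.8 kcal/mol to -5.3 kcal/mol: this step lies inside that span. What to allow for on a next step of this class computed alike: 1.7 kcal/mol around the barrier at B3LYP/def2-SVP with the class's median added, as in eight of ten or more of these steps. Taken as it is, this step's barrier at B3LYP/def2-SVP misses the one at B3LYP-D3(BJ)/def2-SVP by 6.2 kcal/mol; adding the median gives 13.4 kcal/mol and leaves 0.8 kcal/mol: within the allowance. This step is one of the 34 steps counted.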